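A: The step as drawn: `n1c(c[n:5]c2c1nc(n(c2=O)C)OC)[C@H]([C@@H](CO)O)O.C[CH2:6][Br:7]>>c12c(=O)n(C)c(OC)nc1nc([C@H]([C@@H](CO)O)O)c[n+:5]2[CH2:6]C.[Br-:7]`. N5 is a ring nitrogen with two ring neighbours: a carbon bearing one hydrogen, and a fusion carbon joined to the carbonyl carbon of the second ring. The side chain with its hydroxyl groups stands on the next ring carbon beyond the hydrogen-bearing neighbour.

B: And the other partner?

A: C6 is a methylene carbon carrying a methyl group and Br7.

B: Which bonds change?

A: N5-C6 forms and C6-Br7 breaks. In the product N5 carries a formal positive charge and Br7 is bromide. What happens here is a halide displacement at carbon by a pyridine-type nitrogen.

B: Then the open questions: what does the transition state look like, which partner gives electrons, and how large is the barrier? How long are those two bonds at the transition state?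

A: The optimised saddle point shows lengths of 1.90 Å for N5-C6 and 2.66 Å for C6-Br7 in the transition structure. Beside it stand C6-Br7 at 1.96 Å at the start of the path and N5-C6 at 1.49 Å at the product end.

B: How are N5, C6 and Br7 lined up at the transition state?

A: The same structure has an angle N5-C6-Br7 of 161° at the saddle point. Two terms for what comes next: the charges and the Wiberg bond orders stem from GFN2-xTB.

B: How far has each bond changed at that point?

A: The saddle point shows a bond order of 0.51 for N5-C6 at the transition state and a bond order of 0.29 for C6-Br7.

B: Which partner gives electrons?

A: In the calculation, the substrate has given up charge at the transition state, and the bromoethane has taken up charge at the transition state.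

B: And how high is the step?

A: Both geometries and energies were computed with OrbMol v2 (a neural network potential). On that question, gas-phase free energy (low modes after Grimme, at 298 K and 1 atm) is meant, counted from the two partners' complex, except where stated. The computation shows a barrier of 39.0 kcal/mol. One starting conformer lies behind the barrier. The potential was built to copy ωB97M-V with def2-TZVPD.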